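`CS[c:5]1o[cH:6][cH:2][cH:3]1.Clc1ccccc1[CH:4]=[O:9]`

Both reactions start from the same furan, `CS[c:5]1o[cH:6][cH:2][cH:3]1`, in which C5 carries the methylthio group and C6 a hydrogen, with the ring oxygen between them. Both use an aromatic aldehyde with the carbonyl group C4-O9, and in both the same two bonds form, C6-C4 and C5-O9. The reaction of the 2-chlorophenyl member is drawn as `CS[c:5]1o[cH:6][cH:2][cH:3]1.Clc1ccccc1[CH:4]=[O:9]>>CS[C@:5]12O[C@H:6]([CH:2]=[CH:3]1)[C@@H:4](c1ccccc1Cl)[O:9]2`. C2-C3 rises to a double bond, and C6-C2, C3-C5 and C4-O9 each drop to a single bond. The new six-membered ring runs through C5, C3, C2, C6, C4 and O9, and the furan oxygen remains as a bridge between C5 and C6.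

One thing differs, the group on C4: the 2-chlorophenyl group in `[O:9]=[CH:4]c1ccccc1Cl`, the 3,5-difluorophenyl group in `[O:9]=[CH:4]c1cc(F)cc(F)c1`. C4 gains a bond, C6-C4, so the group stands directly on a reacting atom; O9, the atom that gains the other new bond, is its neighbour. What does this exchange do to the barrier? Do C6-C4 and C5-O9 respond alike at the transition state? Where does the step end?

Unless something else is named, an energy here is an electronic energy at ωB97M-V/def2-TZVP on geometries from B3LYP-D3(BJ)/def2-SVP in the gas phase and a barrier is counted from the separated molecules. Each member's transition state is the exo one; the endo paths are not compared here. In the calculation, from the 2-chlorophenyl member to the 3,5-difluorophenyl member the barrier in electronic energy above the separated molecules at ωB97M-V/def2-TZVP//B3LYP-D3(BJ)/def2-SVP in the gas phase goes up by 1.3 kcal/mol, from 19.9 kcal/mol to 21.2 kcal/mol.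

By bond order is meant the Wiberg bond order in the IAO basis, at B3LYP-D3(BJ)/def2-SVP. C6-C4 ends on the carbon that bears the aryl group, and C5-O9 ends on the oxygen one bond away from it. Which of the two new bonds has come further in each member? C6-C4 is further along than C5-O9 at the transition state of the 2-chlorophenyl member, and at the transition state of the 3,5-difluorophenyl member, C6-C4 is further along than C5-O9. How do the progress of each bond and the balance between them compare across the pair? Set side by side, the two members are about the same in the mean share of their change in bond order that the two forming bonds have made, the share of its change in bond order that C6-C4 has made, the share of its change in bond order that C5-O9 has made and the synchronicity, all at the transition state. On the reaction path, the transition state is central in both members.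

The step ends in the bridged product, `CS[C@@]12C=C[C@@H](O1)[C@@H](c1ccccc1Cl)O2` for the 2-chlorophenyl member and `CS[C@]12C=C[C@H](O1)[C@H](c1cc(F)cc(F)c1)O2` for the 3,5-difluorophenyl member. Computed across the whole step, the reaction energy in electronic energy between the separate, relaxed molecules of the two sides at ωB97M-V/def2-TZVP//B3LYP-D3(BJ)/def2-SVP in the gas phase for the 3,5-difluorophenyl member, 2.0 kcal/mol, is higher than that for the 2-chlorophenyl member, -0.4 kcal/mol. Turning to the method behind the geometries, the barrier in electronic energy above the separated molecules at B3LYP-D3(BJ)/def2-SVP in the gas phase for the 3,5-difluorophenyl member, 20.7 kcal/mol, is higher than that for the 2-chlorophenyl member, 19.3 kcal/mol.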